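What would you think on seeing these two molecules side by side? The forecaster thought of a four-centre swap, a demanding kind of step. Let me put the structures down, so that you can follow that thought. The reactants are `C[N:9]=[C:6]=O` and `C=[CH:2][O:7]C`, and the product is the single molecule `C=[CH:2][N:9](C)[C:6](=O)[O:7]C`. Read the labels with me. C2 is the vinyl carbon that carries the methoxy oxygen O7. C6 is the middle carbon of the isocyanate, and N9 is its nitrogen, which carries a methyl group. Between reactants and product, C2-N9 forms, O7-C6 forms, and C2-O7 breaks. The four reacting atoms make a ring of four at the transition state.

How high would the barrier be? The forecaster reasoned that the oxygen lone pair strengthens the bond from the vinyl carbon to oxygen, so that breaking it should be costly. It reasoned further that a ring of four atoms would give the changing bonds poor overlap. The forecaster held that the isocyanate carbon would welcome the oxygen and that the nitrogen could attack the vinyl carbon, so that some charge separation should soften the cost. The two methyl groups were expected to matter hardly at all. From this the forecaster concluded that the barrier would be high for an unassisted gas-phase step.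

And where would the saddle point sit? The forecaster thought that the breaking at the vinyl carbon and the making of its bond to nitrogen would go hand in hand. It therefore expected a central transition state, with both of these bonds stretched well beyond ordinary bonding distance.

Now to the calculation, geometry ahead of energy. What does the four-membered ring look like? The calculation gives lengths of 1.86 Å for C2-N9 and 1.62 Å for O7-C6 and 1.62 Å for C2-O7 at the transition state. To say how much of each bond is there you need a measure: the charges are IAO charges and the bond orders are of Wiberg's kind, in the IAO basis, at B3LYP-D3(BJ)/def2-SVP on the data set's geometries. On that measure the calculation gives a bond order of 0.47 for C2-N9 at the transition state, a bond order of 0.58 for O7-C6 and a bond order of 0.64 for C2-O7. The isocyanate's own bond takes part too, and the calculation gives a bond order of 1.48 for N9-C6. How far has each bond come? For the two bonds at the vinyl carbon, C2-N9 has made 43% of its change in bond order, and C2-O7 has made 41% of its change in bond order. The calculation's comparison of this pair is that C2-N9 and C2-O7 are about equally far along at the transition state. For the bond to the isocyanate carbon, O7-C6 has made 55% of its change in bond order at the transition state. Over the whole set, the three forming and breaking bonds have made 46% of their change in bond order on average. The charges in the ring, as the calculation gives them, are 0.10 e on C2, -0.27 e on O7 and 0.53 e on C6, and beside them stands -0.30 e on N9.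

Before any energy you need the convention: barriers are counted from the separate reactants, each as the data set optimised it on its own; unless something else is named they are given in electronic energy, in the gas phase, at B3LYP-D3/TZVP. The energies are the RGD1 data set's own, at B3LYP-D3/TZVP; the set assigned the saddle point to this reaction with a trained classifier and reports no path followed from it at a DFT level; bond orders and charges are ours, at B3LYP-D3(BJ)/def2-SVP on the data set's geometries. How high is the saddle point? The calculation gives a 54.6 kcal/mol barrier in electronic energy at B3LYP-D3/TZVP in the gas phase (above the separate reactants, each as the data set optimised it on its own). What does the step yield over its two sides? The calculation gives a reaction energy of -24.7 kcal/mol in electronic energy at B3LYP-D3/TZVP in the gas phase (between the molecules of the two sides, each as the data set optimised it on its own). For the way back the calculation gives a reverse barrier of 79.3 kcal/mol in electronic energy at B3LYP-D3/TZVP in the gas phase (above the product as the data set optimised it on its own).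

Now take the guesses one at a time. On the height: the blind forecast of 48.0 kcal/mol for the barrier in electronic energy at B3LYP-D3/TZVP in the gas phase (above the separate reactants, each as the data set optimised it on its own) came out 6.6 kcal/mol too low. On the forming bond at the vinyl carbon: the blind forecast of 2.05 Å for C2-N9 at the transition state came out 0.19 Å too long. On the breaking bond: the forecast of 1.95 Å for C2-O7 came out 0.33 Å too long. On the position of the saddle point: the blind forecast that the transition state would be central holds: the saddle point is central.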